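In `FC(F)(F)[C:1]#[C:3][CH2:9][B:4]1OCCO1.[CH2:8]=[O:6]>>FC(F)(F)[C:1](=[C:3]=[CH2:9])[CH2:8][O:6][B:4]1OCCO1` two bonds have to be made, C1-C8 and B4-O6, and one has to be broken, C9-B4. The left-hand structure carries a trifluoromethyl group on C1, a triple bond from C1 to C3, and a methylene carbon, C9, which joins C3 to boron. B4 sits in a ring of five atoms with two oxygens and two carbons, and that ring is drawn unchanged on the right. The partner is a bare carbonyl, C8 doubly bonded to O6.

What else changes in the drawing? O6-C8 drops to a single bond and C3-C9 rises to a double bond. C1-C3 is drawn triple on the left and double on the right, and O6 ends up as the link between C8 and boron.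

The step drawn here, read from left to right, is a propargylboration of an aldehyde, in which the far end of the triple bond takes the carbonyl carbon over a ring of six.

Which atoms make up that ring? Going round it, they are C1, C3, C9, B4, O6 and C8.

The saddle point and the minima on both sides were optimised at B3LYP-D3(BJ)/def2-SVP, and every other level in this text is a single point on those structures. Three questions are open. How high is the barrier? How much energy lies between the two ends of the path? And how far do these numbers differ from one level to the next?

Unless something else is named, barriers are counted from the complex of the two partners and given in electronic energy, in the gas phase, at B3LYP-D3(BJ)/def2-SVP. For the climb from the complex to the saddle point, the calculation gives a 9.5 kcal/mol barrier at B3LYP-D3(BJ)/def2-SVP in the gas phase, in electronic energy, above the complex of the two partners. For the whole step it finds a -42.7 kcal/mol reaction energy at B3LYP-D3(BJ)/def2-SVP in the gas phase, in electronic energy, between the minima at the two ends of the path.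

The next level to take exchanges the basis set alone, and the question passes to B3LYP-D3(BJ)/6-31G(d). The single points there return a 9.0 kcal/mol barrier at B3LYP-D3(BJ)/6-31G(d)//B3LYP-D3(BJ)/def2-SVP in the gas phase, in electronic energy, above the complex of the two partners. The whole step comes out as a -42.9 kcal/mol reaction energy at B3LYP-D3(BJ)/6-31G(d)//B3LYP-D3(BJ)/def2-SVP in the gas phase, in electronic energy, between the minima at the two ends of the path. In electronic energy in the gas phase, the change from B3LYP-D3(BJ)/def2-SVP to B3LYP-D3(BJ)/6-31G(d)//B3LYP-D3(BJ)/def2-SVP moves the barrier, counted from the complex of the two partners, by 0.5 kcal/mol: the two values count as about the same.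

The last level exchanges both parts of the name: what does M06-2X/6-311+G(d,p) give? For the climb, the single points return an 11.1 kcal/mol barrier at M06-2X/6-311+G(d,p)//B3LYP-D3(BJ)/def2-SVP in the gas phase, in electronic energy, above the complex of the two partners. For the whole step they return a -42.6 kcal/mol reaction energy at M06-2X/6-311+G(d,p)//B3LYP-D3(BJ)/def2-SVP in the gas phase, in electronic energy, between the minima at the two ends of the path. In electronic energy in the gas phase, the change from B3LYP-D3(BJ)/def2-SVP to M06-2X/6-311+G(d,p)//B3LYP-D3(BJ)/def2-SVP raises the barrier, counted from the complex of the two partners, by 1.6 kcal/mol.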